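`CCC[C:4]#[N+:6][S-:5].C/[CH:7]=[CH:8]\C=O`

On the alkene partner `C/[CH:7]=[CH:8]\C=O`, common to all four members of this series, a methyl group sits on C7 and the aldehyde group on C8. The other partner is a nitrile sulfide, a chain of C4, N6 and S5 with a formal positive charge on N6 and a formal negative charge on S5. The group on C4 is what varies. It is propyl in `CCCC#[N+][S-]`, 4-chlorophenyl in `[S-][N+]#Cc1ccc(Cl)cc1`, (methoxycarbonyl)methyl in `COC(=O)CC#[N+][S-]` and 2-fluorophenyl in `Fc1ccccc1C#[N+][S-]`.

The step is drawn the same way throughout, here for the propyl member: `CCC[C:4]#[N+:6][S-:5].C/[CH:7]=[CH:8]\C=O>>CCC[C:4]1=[N:6][S:5][C@@H:7](C)[C@H:8]1C=O`. Two bonds form, C4-C8 and S5-C7. C8-C7 drops to a single bond, and C4-N6, drawn triple in the reactant, is drawn double in the product. The product is a five-membered ring of three carbons, one nitrogen and one sulfur, with the nitrogen and the sulfur bonded to one another.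

As drawn, the members fall into two pairs. In the propyl and (methoxycarbonyl)methyl members a methylene carbon is bonded to C4, and in the (methoxycarbonyl)methyl member an ester group stands on that methylene. In the 4-chlorophenyl and 2-fluorophenyl members a benzene ring is bonded directly to C4. The chlorine stands on the ring carbon opposite the point of attachment, and the fluorine stands on a ring carbon next to it.

From these structures the forecaster reasoned that the barrier would depend on how high the occupied frontier orbital of the dipole lies. The forecaster reasoned that the propyl group would raise that orbital as a plain inductive donor and give the lowest barrier of the four. The forecaster expected that the ester group would withdraw slightly through its methylene and leave that member just above the propyl member. The forecaster thought that both benzene rings would conjugate with the dipole and stabilise the reactant, and that this gain would be partly given up at the transition state. Both of these members should then lie above the two with a methylene on C4. The forecaster mistakenly supposed that the ortho fluorine would twist its ring out of the plane of the dipole and so return part of the lost reactivity, though the dipole is linear in the reactant and has no such plane; the para chlorine should keep its ring conjugated and add a mild pull. The forecaster judged that the 4-chlorophenyl member would carry the highest barrier, with the 2-fluorophenyl member just below it.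

Barriers are counted from the separated molecules; unless something else is named they are given in electronic energy, in the gas phase, at ωB97M-V/def2-TZVP//B3LYP-D3(BJ)/def2-SVP. The blind forecast that the barriers would rise in the order the propyl member, the (methoxycarbonyl)methyl member, the 2-fluorophenyl member and the 4-chlorophenyl member does not hold: in rising order of the barrier in electronic energy above the separated molecules at ωB97M-V/def2-TZVP//B3LYP-D3(BJ)/def2-SVP in the gas phase: the (methoxycarbonyl)methyl member, 1.6 kcal/mol; the propyl member, 2.9 kcal/mol; the 2-fluorophenyl member, 5.2 kcal/mol, and the 4-chlorophenyl member, 5.4 kcal/mol, about the same. The spread across the four comes to a range of 3.8 kcal/mol between the lowest and the highest value of the barrier in electronic energy above the separated molecules at ωB97M-V/def2-TZVP//B3LYP-D3(BJ)/def2-SVP in the gas phase in the series.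

Now the reaction energies, each with its member. In rising order of the reaction energy in electronic energy between the separate, relaxed molecules of the two sides at ωB97M-V/def2-TZVP//B3LYP-D3(BJ)/def2-SVP in the gas phase: the (methoxycarbonyl)methyl member, -53.3 kcal/mol; the 4-chlorophenyl member, -49.2 kcal/mol, and the 2-fluorophenyl member, -48.2 kcal/mol, about the same; the propyl member, -46.5 kcal/mol.

Among the four members, in three of the five pairs that differ in both, the lower barrier in electronic energy above the separated molecules at ωB97M-V/def2-TZVP//B3LYP-D3(BJ)/def2-SVP in the gas phase goes with the lower reaction energy between the separate, relaxed molecules of the two sides, in the other two with the higher: the two do not go one way together.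

The transition states come next. The charges are IAO charges and the bond orders are of Wiberg's kind, in the IAO basis, at B3LYP-D3(BJ)/def2-SVP. The transition state is early in all four members. Taking the members with a methylene on C4, C4-C8 has covered 27% of the way to its product bond order at the transition state of the propyl member, and S5-C7 has covered 39% of the way to its product bond order. In the same pair, C4-C8 has covered 26% of the way to its product bond order at the transition state of the (methoxycarbonyl)methyl member, and S5-C7 has covered 36% of the way to its product bond order. Turning to the members with a benzene ring on C4, C4-C8 has covered 27% of the way to its product bond order at the transition state of the 4-chlorophenyl member, and S5-C7 has covered 37% of the way to its product bond order. Of that pair, C4-C8 has covered 27% of the way to its product bond order at the transition state of the 2-fluorophenyl member, and S5-C7 has covered 38% of the way to its product bond order.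

One charge remains to look at, the one on S5, the atom that bears the formal negative charge in each drawn reactant. In rising order of the charge on S5 at the transition state: the (methoxycarbonyl)methyl member, 0.05 e, and the propyl member, 0.05 e, about the same; the 4-chlorophenyl member, 0.08 e, and the 2-fluorophenyl member, 0.09 e, about the same.

Does the charge on S5 at the transition state go along with the barrier?

Among the four members, in every pair that differs in both, the lower barrier in electronic energy above the separated molecules at ωB97M-V/def2-TZVP//B3LYP-D3(BJ)/def2-SVP in the gas phase goes with the less positive charge on S5 at the transition state; in one further pair the barrier differs though that charge does not.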